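`CC1(C)C[CH:2]=[N+:6]([O-:8])[C:7]1=O`

Let us take this rearrangement bond by bond. C7-O8 forms and C7-N6 breaks; those are the two changes you can read straight off the drawing. The starting material is `CC1(C)C[CH:2]=[N+:6]([O-:8])[C:7]1=O`, and what comes out is `CC1(C)C[CH:2]=[N:6][O:8][C:7]1=O`.

Look at the reactant with me. It is a five-membered ring. N6 carries a formal positive charge and holds three neighbours: C2 through a double bond, the carbonyl carbon C7 through a single bond, and O8, which sits outside the ring with a formal negative charge. Now look at the product. O8 stands between N6 and C7, so the ring has six members, and the formal charges are gone. What has moved? The carbonyl carbon C7 has passed from N6 to the neighbouring O8. The atoms that take part are C7, N6 and O8, and at the transition state the reacting atoms form a ring of three atoms.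

That leaves you with things the drawing cannot tell you. How high is the climb? Where along the path does the transition state lie? And where do C7-O8 and C7-N6 stand at chosen points on the way?

Two conventions, so that every figure has a meaning. On the bonds, bond orders are Wiberg bond orders in the IAO basis and charges are IAO charges. On the energies, energies are given in electronic energy at B3LYP-D3(BJ)/def2-SVP in the gas phase, unless something else is named, and a barrier is counted from the minimum at the reactant end of the path.

Start at the reactant end and keep your eye on the triangle of C7, N6 and O8. How close is the oxygen to the carbonyl carbon there, and what does the old bond to nitrogen still hold? 3% into the stretch of the path in which the bonds change, the electronic energy at B3LYP-D3(BJ)/def2-SVP in the gas phase stands at 52.0 kcal/mol above the minimum at the reactant end of the path; C7-O8 is 1.92 Å long (bond order 0.20), C7-N6 is 1.44 Å long (0.83).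

Now move along and ask where the top is. In the calculation, the transition state comes at 29% of the stretch of the path in which the bonds change. Want to see the triangle at that very place? 29% into the stretch of the path in which the bonds change, the electronic energy at B3LYP-D3(BJ)/def2-SVP in the gas phase stands at 72.9 kcal/mol above the minimum at the reactant end of the path; C7-O8 is 1.66 Å long (bond order 0.53), C7-N6 is 1.61 Å long (0.56). As for how that place is to be classed, judged by how far the bond changes have come, the transition state is central.

What of the two bonds taken one at a time? For the new one, C7-O8 is half changed at 31% of the stretch of the path in which the bonds change. For the old one, C7-N6 is half changed at 37% of that stretch. Is there any pause on the way, any second act? The computed profile answers that the path has a single stage.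

Next, go on toward the product end. What to watch now is the distance between C7 and N6, and what is left of the energy. 73% into the stretch of the path in which the bonds change, the electronic energy at B3LYP-D3(BJ)/def2-SVP in the gas phase stands at 13.0 kcal/mol above the minimum at the reactant end of the path; C7-O8 is 1.40 Å long (bond order 0.91), C7-N6 is 2.10 Å long (0.06).

One question is still open: how high is the climb? The path's own level yields a barrier in electronic energy above the minimum at the reactant end of the path at B3LYP-D3(BJ)/def2-SVP in the gas phase that comes to 72.9 kcal/mol. On the same geometries, the second level returns a barrier in electronic energy above the minimum at the reactant end of the path at ωB97M-V/def2-TZVP//B3LYP-D3(BJ)/def2-SVP in the gas phase that comes to 71.8 kcal/mol.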